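Bonds to account for in `C[N:2]1[C:9](=[O:8])[C:4](=O)[CH:1]=[C:6]1C1OCCO1>>C/[N:2]=[C:6](\C1OCCO1)[CH:1]=[C:4]=O.[C-:9]#[O+:8]`: N2-C9 breaks and C9-C4 breaks, and no bond appears between atoms that were apart. Everything else changes between atoms already joined.

The step drawn here, read from left to right, is a loss of carbon monoxide from a pyrrole-2,3-dione to an imidoylketene.

The reactant `C[N:2]1[C:9](=[O:8])[C:4](=O)[CH:1]=[C:6]1C1OCCO1` is a five-membered ring of N2, C9, C4, C1 and C6. N2 carries a methyl group and is bonded to C9 and C6, and that makes N2-C9 an amide link. C9 is a carbonyl carbon with O8 on it. C4, its neighbour in the ring, is a second carbonyl carbon, and its oxygen has no label. C1 bears one hydrogen and is double-bonded to C6. C6 carries a dioxolane ring, attached through the ring's acetal carbon, which sits between two oxygens. That ring is untouched by the list of bonds that change.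

Cutting N2-C9 and C9-C4 removes C9 and O8 from the five-membered ring as one unit, so the ring opens and the remaining atoms form a chain. C9-O8, a double bond in the reactant, is drawn as a triple bond in carbon monoxide, `[C-:9]#[O+:8]`, with a formal negative charge on C9 and a formal positive charge on O8. In the chain, `C/[N:2]=[C:6](/[CH:1]=[C:4]=O)C1OCCO1`, N2-C6 rises to a double bond, which leaves N2 as an imine nitrogen bearing its methyl group. C4-C1 rises to a double bond, and C4 is now the central carbon of a ketene, with its oxygen on the far side. C1-C6 drops to a single bond.

Geometries from B3LYP-D3(BJ)/def2-SVP; on them electronic energies in the gas phase, barriers from the reactant at its lowest located minimum. Between B3LYP/def2-SVP and B3LYP-D3(BJ)/def2-SVP this step's barrier moves by -0.2 kcal/mol: from 44.8 kcal/mol to 44.6 kcal/mol. Over 176 steps of the class, computed alike, that change has a median of -0.5 kcal/mol; its middle eight tenths run from -0.9 kcal/mol to -0.1 kcal/mol: this step lies inside that span. In eight of ten or more of these steps the class's median, added to the barrier at B3LYP/def2-SVP, gave the barrier at B3LYP-D3(BJ)/def2-SVP to within 0.4 kcal/mol: on a next step of the class computed alike allow for that much. For this step the sum is 44.3 kcal/mol and the barrier at B3LYP-D3(BJ)/def2-SVP 44.6 kcal/mol: 0.3 kcal/mol apart, within the allowance; with nothing added the two barriers lie 0.2 kcal/mol apart; this step is one of the 176 steps counted.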